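`CCC(C)(C)[C:3]#[CH:2].C[S:1][OH:5]>>CCC(C)(C)[C:3](=[CH2:2])[S@:1](C)=[O:5]`

`CC(C)(c1ncco1)[C:3]#[CH:2].C[S:1][OH:5]>>CC(C)(c1ncco1)[C:3](=[CH2:2])[S@:1](C)=[O:5]`

Read from left to right, both reactions drawn here are of one class: each is a syn addition of a sulfenic acid to an alkyne over five centres, giving the vinyl sulfoxide.

The single change between the two structures is one group on the alkyne: the ethyl member carries an ethyl group, and the oxazol-2-yl member carries an oxazol-2-yl group in that place. That group is a five-membered ring holding one oxygen and one nitrogen, attached through the ring carbon between those two atoms. In both members the alkyne is terminal. C2 is the end carbon with its hydrogen, and C3 is the inner carbon, bonded to a quaternary carbon with two methyl groups. The changed group hangs on that quaternary carbon, so it stands one carbon away from C3, and none of its own bonds is among those that change. The partner is the same in both members: a sulfenic acid with a methyl group on S1, and S1 bonded to O5, which carries H5. Two bonds form, C2-H5 and C3-S1, and O5-H5 breaks. Each product is a vinyl sulfoxide. C2 is now a methylene end, drawn with a double bond to C3. C3 holds S1, and S1 holds the methyl group and O5, drawn as a double bond.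

Every barrier below is an electronic energy in the gas phase; the energies at both levels rest on the geometries optimised at B3LYP-D3(BJ)/def2-SVP; for either member a barrier is the height above the separated molecules; no lower barrier is named where the two lie within 1.0 kcal/mol.

For the ethyl member the barrier at B3LYP-D3(BJ)/def2-SVP is 6.5 kcal/mol, for the oxazol-2-yl member it is 4.2 kcal/mol; between the two lies a gap of 2.3 kcal/mol, the oxazol-2-yl member being the lower.

At B3LYP-D3(BJ)/def2-TZVP the calculation gives 8.7 kcal/mol for the ethyl member and 6.7 kcal/mol for the oxazol-2-yl member; between the two lies a gap of 2.0 kcal/mol, the oxazol-2-yl member being the lower.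

Set against B3LYP-D3(BJ)/def2-SVP, B3LYP-D3(BJ)/def2-TZVP moves the ethyl member's barrier by +2.2 kcal/mol and the oxazol-2-yl member's by +2.5 kcal/mol; with its sign, as the oxazol-2-yl member's barrier less the ethyl member's, the gap reads -2.3 kcal/mol and then -2.0 kcal/mol: a move of 0.3 kcal/mol.

Across 274 counted pairs of 197 reactions in this class, by size, the median move is 1.8 kcal/mol for a barrier and 0.4 kcal/mol for a gap, and eight gaps of ten move by 0.8 kcal/mol or less; among the 119 pairs with a called gap at B3LYP-D3(BJ)/def2-SVP the order is the same at B3LYP-D3(BJ)/def2-TZVP for 102, the other way round for none and too close to call for 17; the count takes in this pair too.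

With a further pair of the class in view, carry the gap over from B3LYP-D3(BJ)/def2-SVP to B3LYP-D3(BJ)/def2-TZVP unchanged and allow 0.8 kcal/mol, which covers eight cases of ten; a single barrier is another matter: its median move, 1.8 kcal/mol, is at least twice the gap's, 0.4 kcal/mol; what is counted is what the change of level does to a pair's gap, not the error of either level.

This pair's own move of the gap, 0.3 kcal/mol, lies within the 0.8 kcal/mol that covers eight cases of ten; the order of the two holds, with the oxazol-2-yl member the lower at B3LYP-D3(BJ)/def2-SVP as at B3LYP-D3(BJ)/def2-TZVP.

How often such an estimate holds was counted on some computed cases of the class; for further cases it may hold less often.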